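The case concerns one azide and one alkene, and much of it can be read off the drawn structures. In methyl azide, `C[N:7]=[N+:4]=[N-:8]`, the three nitrogens form a chain: N7 carries the methyl group, N4 stands in the middle, and N8 is the terminal nitrogen with no substituent. In the alkene, `CC(=O)N(C)[C:2](C)=[CH2:3]`, C2 carries a methyl group and the amide nitrogen, which itself bears a methyl group and an acetyl group. C3, at the other end of the double bond, is an unsubstituted methylene end.

The question posed by these structures is which end of the azide meets which end of the alkene. Two orientations exist, and each path is named by where the substituted carbon C2 ends up. On the path called substituted carbon at terminal nitrogen, `C[N:7]=[N+:4]=[N-:8].CC(=O)N(C)[C:2](C)=[CH2:3]>>CC(=O)N(C)[C@:2]1(C)[N:8]=[N:4][N:7](C)[CH2:3]1`, N7-C3 and N8-C2 form, giving `CC(=O)N(C)[C@@:2]1(C)[CH2:3][N:7](C)[N:4]=[N:8]1`. There the ring carbon C2 holds the amide nitrogen and N8, and C3 is joined to the methylated N7. On the path called substituted carbon at substituted nitrogen, `C[N:7]=[N+:4]=[N-:8].CC(=O)N(C)[C:2](C)=[CH2:3]>>CC(=O)N(C)[C@@:2]1(C)[N:7](C)[N:4]=[N:8][CH2:3]1`, N7-C2 and N8-C3 form, giving `CC(=O)N(C)[C@:2]1(C)[CH2:3][N:8]=[N:4][N:7]1C`. There C2 holds the amide nitrogen and the methylated N7, and C3 is joined to N8. Both products are five-membered rings, C2 keeps its methyl group in each, and C2-C3 and N4-N7 drop to single bonds on both paths.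

The forecaster reasoned that the amide nitrogen would push electron density through C2 onto C3, and that C3 would therefore act as the nucleophilic carbon. It reasoned that N8 would be the electrophilic end of the azide and N7 its nucleophilic end. The forecaster expected that C3 would bond to N8 and that the electron-poor C2 would bond to N7. It thought that positive character developing at C2 would be stabilized by the adjacent amide nitrogen. The forecaster argued that the rival pairing would invert the orbital matching and lose this stabilization. The forecaster expected that the substituted carbon at substituted nitrogen path would have the lower barrier by a clear margin.

Unless something else is named, barriers are counted from the separated molecules and given in electronic energy, in the gas phase, at ωB97M-V/def2-TZVP//B3LYP-D3(BJ)/def2-SVP. The blind forecast that the substituted carbon at substituted nitrogen path would have the lower barrier does not hold: the barrier in electronic energy above the separated molecules at ωB97M-V/def2-TZVP//B3LYP-D3(BJ)/def2-SVP in the gas phase on the substituted carbon at terminal nitrogen path, 21.8 kcal/mol, is lower than that on the substituted carbon at substituted nitrogen path, 22.9 kcal/mol. The blind forecast of 4.0 kcal/mol for the gap by which the substituted carbon at substituted nitrogen path would lie below the other, both barriers taken in electronic energy above the separated molecules at ωB97M-V/def2-TZVP//B3LYP-D3(BJ)/def2-SVP in the gas phase, came out 5.1 kcal/mol too large.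

How far have the changing bonds come at the two saddle points? At each transition state the reacting atoms form a ring of five atoms. N8-C2 at the transition state of the substituted carbon at terminal nitrogen path, 2.22 Å, is longer than N7-C3, 2.09 Å. Bond orders are Wiberg bond orders in the IAO basis, at B3LYP-D3(BJ)/def2-SVP. Measured on that scale, N7-C3 has covered 38% of the way to its product bond order at the transition state of the substituted carbon at terminal nitrogen path, and N8-C2 has covered 33% of the way to its product bond order.

Turning to the other path, N7-C2 at the transition state of the substituted carbon at substituted nitrogen path, 2.28 Å, is longer than N8-C3, 2.03 Å. On the same scale, N7-C2 has covered 26% of the way to its product bond order at the transition state of the substituted carbon at substituted nitrogen path, and N8-C3 has covered 44% of the way to its product bond order. N8-C3 is further along than N7-C2 at the transition state of the substituted carbon at substituted nitrogen path. For the position of the saddle points along the two paths, the transition state is early in both paths.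

The two ring products can be compared as well. On the product side, the reaction energy in electronic energy between the separate, relaxed molecules of the two sides at ωB97M-V/def2-TZVP//B3LYP-D3(BJ)/def2-SVP in the gas phase on the substituted carbon at terminal nitrogen path, -33.0 kcal/mol, is lower than that on the substituted carbon at substituted nitrogen path, -30.0 kcal/mol.

The comparison of the barriers comes next. The substituted carbon at terminal nitrogen path is favoured over the substituted carbon at substituted nitrogen path, of the paths computed, and the barrier in electronic energy above the separated molecules at ωB97M-V/def2-TZVP//B3LYP-D3(BJ)/def2-SVP in the gas phase of the substituted carbon at terminal nitrogen path lies 1.1 kcal/mol below that of the substituted carbon at substituted nitrogen path. Only one of the two levels tried separates the paths in this way. For the level of the geometries, the barrier in electronic energy above the separated molecules at B3LYP-D3(BJ)/def2-SVP in the gas phase on the substituted carbon at substituted nitrogen path, 15.9 kcal/mol, and that on the substituted carbon at terminal nitrogen path, 15.8 kcal/mol, are about the same.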